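At the reactant end of the path, before any bond has started to change, the molecule is the one on the left of `COC[C:1]([CH2:7][CH2:9][CH:3]=[CH2:4])=[CH2:6]>>COC[C:1](=[CH2:7])[CH2:6][CH2:4][CH:3]=[CH2:9]`. As drawn, from left to right, this step is a Cope rearrangement.

Read along its carbon skeleton, the reactant is a diene and an ether. C6 is a terminal methylene carbon, double-bonded to C1. C1 has three carbon neighbours: C6, C7 and the methylene carbon of a methoxymethyl group, whose oxygen bears a methyl group. From C7 the chain runs through C9 to C3, and C3 is double-bonded to the terminal methylene carbon C4. The six reacting carbons lie in an open row, C6, C1, C7, C9, C3, C4, with a double bond at each end of the row and the C9-C7 single bond at its middle. C4 and C6 are the two ends of that row, and as drawn they share no bond.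

Between the two ends of the path, one bond forms and one breaks. C4-C6 forms, joining the ends of the row, and C9-C7 breaks. The four other bonds of the row change their order: C3-C9 rises to a double bond, C7-C1 rises to a double bond, C4-C3 drops to a single bond, and C1-C6 drops to a single bond. At the saddle point the reacting atoms form a ring of six atoms, in a chair.

In the product, C1 is double-bonded to C7, now a terminal methylene carbon, and singly bonded to C6. C6 is bonded to C4, C4 to C3, and C3 is double-bonded to C9, also a terminal methylene carbon. Removing the labels leaves one and the same structure on both sides of the arrow.

The one group other than hydrogen on the six reacting atoms is the methoxymethyl group, and it stays on C1 throughout. C1 stands next to C6, an atom of the forming bond, and next to C7, an atom of the breaking bond. The ether oxygen lies two bonds from C1, outside the reacting atoms. C3 carries one hydrogen. C4, C6, C7 and C9 each carry two hydrogens and no other group, so the forming bond and the breaking bond each join two methylene carbons.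

How far a bond has come means the share that it has made of its change in Wiberg bond order between the path's two ends; energies are electronic, at B3LYP-D3(BJ)/def2-SVP, in the gas phase, counted from the minimum at the reactant end of the path. This step's barrier is 33.0 kcal/mol and its reaction energy +1.5 kcal/mol. The saddle point in numbers: C4-C6 2.04 Å (bond order 0.50) and C9-C7 2.05 Å (bond order 0.50). The 509 steps of its class, computed alike, have a median of 49% for how far the two forming and breaking bonds have come at the saddle point, and eight of ten lie between 47% and 53%; here it is 50% on the mean: this step lies inside that span. Halved at the median of their reaction energies, -2.0 kcal/mol, these steps show a median of 48% at the saddle points of the half with the lower reaction energies and of 50% in the other half: in this class the bonds have come less far at the saddle points of the steps with the lower reaction energies; this step is of the half with the higher reaction energies. Its class beside two others computed alike, in the order of their median reaction energies; each gives that median and the median of how far the bonds have come at the saddle points: 67 steps of the kind an allylboration of an aldehyde: -36.4 kcal/mol, 38%; 209 steps of the kind a four-electron ring opening of a 2H-oxete: -27.6 kcal/mol, 48%; this step's own class, 509 steps: -2.0 kcal/mol, 49%. A next step of this step's class has 4 points to allow for around the class's median: eight of ten or more of its steps keep within that; less far the lower that next step's reaction energy.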